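`N#C[C@@H:9]1[C:2](=O)[CH:4]=[C:8]1Oc1ccccc1`

C2-C9 is the bond that has to be broken in `N#C[C@@H:9]1[C:2](=O)[CH:4]=[C:8]1Oc1ccccc1>>N#C/[CH:9]=[C:8](/Oc1ccccc1)[CH:4]=[C:2]=O`. As drawn, from left to right, this step is an electrocyclic ring opening of a cyclobutenone to a vinylketene. The reactant is a four-membered carbon ring that carries a ketone carbonyl and one ring double bond. C2 is the carbonyl carbon, and C4 is a ring carbon with one hydrogen. C8 carries the phenoxy group through its oxygen, and C9 carries the cyano group and one hydrogen. C4 and C8 share the ring double bond, and C9, a stereocentre as drawn, sits between C2 and C8. The product is an open chain with its carbons in the sequence C9, C8, C4, C2. Gone on the product side is C2-C9, which opens the ring. C2-C4 rises to a double bond, and C2 now has two double bonds, one to C4 and one to its oxygen: the ketene end of the chain. C8-C9 rises to a double bond, and C4-C8 drops to a single bond. On the product side C9 is a doubly bonded carbon with its cyano group and hydrogen, and the stereocentre is gone. The new double bond is drawn with the cyano group on the same side as C4 and across from the phenoxy group. By reaction energy is meant the difference between the minima at the two ends of the path; the comparison is of electronic energies in the gas phase; the two levels differ in how the energy is computed, not in the structures: the geometries are those of B3LYP-D3(BJ)/def2-SVP. From B3LYP-D3(BJ)/def2-SVP to B3LYP-D3(BJ)/def2-TZVP this step's reaction energy goes from -6.2 kcal/mol to -7.6 kcal/mol; the shift is -1.4 kcal/mol. Within the class, over 127 counted steps, the shift has a median of -1.7 kcal/mol, eight of ten from -2.2 kcal/mol to -1.0 kcal/mol; this step is among those counted and lies inside that span. For a further step of this class, the reaction energy at B3LYP-D3(BJ)/def2-TZVP is estimated as the one at B3LYP-D3(BJ)/def2-SVP less 1.7 kcal/mol, with a margin of 0.7 kcal/mol (how far that span reaches from its median); the margin tells how well the one level can stand in for the other in this class, not how accurate either is. On this step: -6.2 kcal/mol less 1.7 kcal/mol gives -7.9 kcal/mol, where B3LYP-D3(BJ)/def2-TZVP gives -7.6 kcal/mol; the two values lie 0.3 kcal/mol apart, inside the margin.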